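The reactant `C[N+:9](C)(C)[N-:2][C:7](=[O:1])[c:4]1c(F)c(F)c(F)c(F)c1F` holds two adjacent nitrogen atoms of opposite formal charge. N9 is a quaternary ammonium centre: it carries three methyl groups, the positive charge and a fourth bond, to N2. N2 carries the negative charge and has one further neighbour, the acyl carbon C7. C7 bears the carbonyl oxygen O1 and is joined to C4, a carbon of a benzene ring. C4 itself bears no fluorine, whereas the five other ring carbons each bear one, so both ring positions next to C4 are fluorinated. The reaction as drawn is `C[N+:9](C)(C)[N-:2][C:7](=[O:1])[c:4]1c(F)c(F)c(F)c(F)c1F>>C[N:9](C)C.Fc1c(F)c(F)[c:4]([N:2]=[C:7]=[O:1])c(F)c1F`. As drawn, from left to right, this step is a Curtius-type rearrangement of an N-acyl aminimide, the carbon group passing from the acyl carbon to nitrogen as the tertiary amine leaves. Two bonds break in this drawing: N2-N9, the link between the two nitrogen atoms, and C4-C7, the link between the ring and the acyl carbon. One bond forms, C4-N2, and it places the nitrogen on the ring carbon that held C7. C7-N2 rises to a double bond. N9 ends as the uncharged nitrogen of the tertiary amine `CN(C)C`. The new functional group in `[O:1]=[C:7]=[N:2][c:4]1c(F)c(F)c(F)c(F)c1F` is an isocyanate on the ring: C7 now bears two double bonds, one to N2 and one to O1, and no ring carbon. On geometries from B3LYP-D3(BJ)/def2-SVP throughout: electronic energies in the gas phase, with barriers from the reactant at its lowest located minimum. 32.2 kcal/mol at B3LYP-D3(BJ)/def2-SVP, 37.9 kcal/mol at ωB97M-V/def2-TZVP: this step's barrier moves by +5.7 kcal/mol between the two. Computed alike, 33 steps of its class show a median move of +3.9 kcal/mol; eight of ten of those steps lie between +3.6 kcal/mol and +5.6 kcal/mol: this step lies over the upper end of that span. On a next step computed alike the B3LYP-D3(BJ)/def2-SVP barrier and the class's median together estimate the barrier that ωB97M-V/def2-TZVP would give, allowance 1.7 kcal/mol: it held in eight of ten or more of these steps. By themselves this step's two barriers differ by 5.7 kcal/mol; once the median is added the distance is 1.8 kcal/mol (the sum: 36.1 kcal/mol): outside the allowance. This step is one of the 33 steps counted.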